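Start with what sits on the reacting atoms of `Fc1ccc(/[CH:4]=[CH:1]\[O:2][CH2:5][C:7]#[CH:9])cc1`. C4 carries a para-fluorophenyl ring and one hydrogen, and it is double-bonded to C1. C1 carries one hydrogen and the ether oxygen O2. On the far side of O2 stands the methylene carbon C5, which is joined to C7, and C7 is triple-bonded to C9, the alkyne end with its one hydrogen. The drawn product is `Fc1ccc([C@H:4]([CH:9]=[C:7]=[CH2:5])[CH:1]=[O:2])cc1`. Comparing the two drawings, C4-C9 forms and O2-C5 breaks. C1-O2 rises to a double bond, C4-C1 drops to a single bond, C5-C7 rises to a double bond and C7-C9 drops to a double bond. C4 now holds the ring, one hydrogen, the aldehyde carbon C1 and the allene end C9. The reacting atoms form a ring of six atoms at the transition state.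

The step drawn here, read from left to right, is a propargyl Claisen-type [3,3]-sigmatropic rearrangement to an allene.

The forecaster reasoned that a linear alkyne is stiffer than an alkene and has to bend as C9 moves toward C4. It reasoned that this should make the step harder than the parent allyl case. The forecaster expected the fluorophenyl ring to lose its conjugation with the double bond, and that loss should add to the barrier. The forecaster judged the exchange of bonds to be favourable overall. It expected the new allene and the lost conjugation to hold that gain back.

How high is the climb? What follows is electronic energy at ωB97M-V/def2-TZVP on geometries from B3LYP-D3(BJ)/def2-SVP in the gas phase wherever nothing else is named, with each barrier counted from the reactant at its lowest located minimum. The saddle point gives a 33.4 kcal/mol barrier in electronic energy above the reactant at its lowest located minimum at ωB97M-V/def2-TZVP//B3LYP-D3(BJ)/def2-SVP in the gas phase. For the height of this climb, the blind forecast of 31.0 kcal/mol for the barrier in electronic energy above the reactant at its lowest located minimum at ωB97M-V/def2-TZVP//B3LYP-D3(BJ)/def2-SVP in the gas phase was 2.4 kcal/mol too low.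

The same saddle point can be quoted in other kinds of energy. With zero-point energy included, the calculation gives a 31.5 kcal/mol barrier in electronic energy with zero-point energy above the reactant at its lowest located minimum at ωB97M-V/def2-TZVP//B3LYP-D3(BJ)/def2-SVP in the gas phase. Enthalpy comes out as a 31.1 kcal/mol barrier in enthalpy above the reactant at its lowest located minimum at ωB97M-V/def2-TZVP//B3LYP-D3(BJ)/def2-SVP in the gas phase. Free energy brings a 33.4 kcal/mol barrier in free energy (harmonic, 1 atm) above the reactant at its lowest located minimum at ωB97M-V/def2-TZVP//B3LYP-D3(BJ)/def2-SVP in the gas phase. Handling the low modes after Grimme brings a 32.5 kcal/mol barrier in free energy (low modes after Grimme, 1 atm) above the reactant at its lowest located minimum at ωB97M-V/def2-TZVP//B3LYP-D3(BJ)/def2-SVP in the gas phase.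

The standard state of a free energy is the agreed pressure or concentration to which every species is referred. Quoted per mole and litre, the two free energies appear as a 33.4 kcal/mol barrier in free energy (harmonic, 1 M) above the reactant at its lowest located minimum at ωB97M-V/def2-TZVP//B3LYP-D3(BJ)/def2-SVP in the gas phase and a 32.5 kcal/mol barrier in free energy (low modes after Grimme, 1 M) above the reactant at its lowest located minimum at ωB97M-V/def2-TZVP//B3LYP-D3(BJ)/def2-SVP in the gas phase.

Now keep the structures and change the method. With the saddle point and the minima on both sides kept as optimised at B3LYP-D3(BJ)/def2-SVP, the barrier in electronic energy above the reactant at its lowest located minimum in the gas phase comes to 27.6 kcal/mol at B3LYP-D3(BJ)/def2-SVP, 26.5 kcal/mol at B3LYP-D3(BJ)/def2-TZVP, 33.8 kcal/mol at M06-2X/6-311+G(d,p), 30.5 kcal/mol at PBE0-D3(BJ)/def2-SVP and 33.4 kcal/mol at ωB97M-V/def2-TZVP. Three shifts spell out that comparison, one method at a time. Going from B3LYP-D3(BJ)/def2-SVP to B3LYP-D3(BJ)/def2-TZVP//B3LYP-D3(BJ)/def2-SVP, in electronic energy in the gas phase, lowers the barrier, counted from the reactant at its lowest located minimum, by 1.1 kcal/mol. Going from B3LYP-D3(BJ)/def2-SVP to PBE0-D3(BJ)/def2-SVP//B3LYP-D3(BJ)/def2-SVP, in electronic energy in the gas phase, raises the barrier, counted from the reactant at its lowest located minimum, by 2.9 kcal/mol. Going from B3LYP-D3(BJ)/def2-SVP to M06-2X/6-311+G(d,p)//B3LYP-D3(BJ)/def2-SVP, in electronic energy in the gas phase, raises the barrier, counted from the reactant at its lowest located minimum, by 6.2 kcal/mol.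

Where does the step lead? The path ends with a reaction energy in electronic energy between the minima at the two ends of the path at ωB97M-V/def2-TZVP//B3LYP-D3(BJ)/def2-SVP in the gas phase that comes to -19.1 kcal/mol. The geometry method gives a reaction energy in electronic energy between the minima at the two ends of the path at B3LYP-D3(BJ)/def2-SVP in the gas phase that comes to -18.7 kcal/mol. The two sides give a reaction energy in electronic energy between the separate, relaxed molecules of the two sides at ωB97M-V/def2-TZVP//B3LYP-D3(BJ)/def2-SVP in the gas phase that comes to -19.7 kcal/mol. The blind forecast of -14.0 kcal/mol for the reaction energy in electronic energy between the separate, relaxed molecules of the two sides at ωB97M-V/def2-TZVP//B3LYP-D3(BJ)/def2-SVP in the gas phase was 5.7 kcal/mol too high.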